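The forecaster could see the drawn reaction, `O=C=N[C-:6]=[NH2+:9].C[O:1][CH:2](C)[CH3:5]>>C[CH:2]=[CH2:5].C[O:1][CH:6](N=C=O)[NH2:9]`, along with the bonds that change, the level and the medium. Every calculated number was hidden from it. Here partner A is `[NH2+:9]=[C-:6]N=C=O`, which bears C6 and N9, and partner B is `C[O:1][CH:2](C)[CH3:5]`, which bears O1, C2, H5 and C5.

Reading the drawing the way one reads a scheme at the desk, C6-H5 forms, C6-O1 forms, C5-H5 breaks and C2-O1 breaks. C6-N9 drops to a single bond and C2-C5 rises to a double bond. O1 and H5 both leave partner B and both end up on C6.

The forecaster reasoned that the amino group on C6 would make that carbon strongly basic. It expected the pull on H5 to run ahead of the new bond to O1. The forecaster judged the hydrogen on C5 a plain alkyl hydrogen with no acidifying group. The forecaster also judged C2-O1 a strong ether bond with a single methyl group to help C2. The forecaster concluded that nothing in partner B would make the step easy, and it guessed a figure for the barrier above the complex. At the transition state it expected C6-H5 to be well on the way to formed. It expected C2-O1 to be stretched and still unbroken there. It expected the transition state as a whole to be central.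

Now to the optimised structure. The saddle point has a single imaginary frequency of 623i cm-1, and the path runs in one stage.

Take the carbon that receives the hydrogen. The calculation has C6-H5 measuring 1.10 Å at the product end of the path. The saddle point has C6-H5 measuring 1.73 Å at the transition state, and the forecast of 1.35 Å for C6-H5 was 0.38 Å too short.

Next comes the bond to the leaving oxygen, which starts from C2-O1 measuring 1.43 Å at the reactant end of the path. The saddle point has C2-O1 measuring 1.76 Å at the transition state. The forecast of 2.05 Å for C2-O1 was 0.29 Å too long.

The other two bonds at the saddle point show C6-O1 measuring 1.52 Å and C5-H5 measuring 1.20 Å.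

How far has each bond come? For this question, bond orders are Wiberg bond orders in the IAO basis and charges are IAO charges, at B3LYP-D3(BJ)/def2-SVP. C6-O1 stands at 82% of its change in bond order at the transition state, and C2-O1 stands at 42% of its change in bond order. C5-H5 stands at 28% of its change in bond order, and C6-H5 stands at 24% of its change in bond order. The four forming and breaking bonds have made 44% of their change in bond order on average. The blind forecast that the transition state would be central holds: the saddle point is central.

As for the sequence, along the path C6-H5 lags behind C6-O1, and along the path C5-H5 lags behind C6-O1. The blind forecast that the pull on H5 would run ahead of the new bond to O1 does not hold. Along the path C5-H5 and C6-H5 change together. Beside these four, the saddle point has a C6-N9 bond order of 1.16 at the transition state and a C2-C5 bond order of 1.16.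

Which way does the charge run? Partner B has given up 0.25 e of charge at the transition state, and partner A has taken up 0.25 e of charge at the transition state. On the orbital side, the gap from the HOMO of partner A to the LUMO of partner B at B3LYP-D3(BJ)/def2-SVP, 7.3 eV, is larger than the gap from the HOMO of partner B to the LUMO of partner A at B3LYP-D3(BJ)/def2-SVP, 5.9 eV.

Then comes the price of the step. Barriers are counted from the complex of the two partners; unless something else is named they are given in electronic energy, in the gas phase, at ωB97M-V/def2-TZVP//B3LYP-D3(BJ)/def2-SVP. The electronic distortion energy of partner B at B3LYP-D3(BJ)/def2-SVP in the gas phase, 30.9 kcal/mol, is larger than that of partner A, 20.2 kcal/mol. Against that stands an electronic interaction energy of -9.8 kcal/mol between the two distorted partners at the transition state at B3LYP-D3(BJ)/def2-SVP in the gas phase. The step as a whole comes with a reaction energy in electronic energy between the minima at the two ends of the path at ωB97M-V/def2-TZVP//B3LYP-D3(BJ)/def2-SVP in the gas phase that comes to -18.8 kcal/mol.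

In the calculation, the barrier in electronic energy above the complex of the two partners in the gas phase, always with the saddle point and the minima on both sides as optimised at B3LYP-D3(BJ)/def2-SVP, comes to 48.6 kcal/mol at B3LYP-D3(BJ)/def2-SVP, 53.6 kcal/mol at M06-2X/def2-TZVP and 54.7 kcal/mol at ωB97M-V/def2-TZVP. The blind forecast of 40.0 kcal/mol for the barrier in electronic energy above the complex of the two partners at ωB97M-V/def2-TZVP//B3LYP-D3(BJ)/def2-SVP in the gas phase was 14.7 kcal/mol too low.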